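Question: how does the carbamoyl carbon of `C=CN(C)C(N)=O` travel from nitrogen to the terminal vinyl carbon to give `C/N=C\CC(N)=O`, and what does the trip cost?

The answer starts from the ring of atoms in which the bonds change. With labels the reaction is `C[N:7]([C:1](N)=O)[CH:4]=[CH2:9]>>C/[N:7]=[CH:4]\[CH2:9][C:1](N)=O`. In the reactant N7 carries three groups: a methyl group, the carbonyl carbon C1 of the urea unit, and the vinyl carbon C4, which is doubly bonded to the methylene end C9. C1, N7, C4 and C9 make up the ring of four atoms at the transition state. Around this ring, C1-C9 forms and N7-C1 breaks. In the drawn structures N7-C4 rises to a double bond, and C4-C9 drops to a single bond. The product is thus an imine whose carbon C4 bears a methylene group, C9, attached to the amide carbon C1. The amino group and the oxygen on C1 stay where they are, and so does the methyl group on N7.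

Three things are open. Do the departure of C1 from N7 and its arrival at C9 go along side by side, or one after the other? Where on the path does the transition state lie? How high is the barrier?

Two conventions come before any number. On energies: unless something else is named, an energy here is an electronic energy at B3LYP-D3(BJ)/def2-SVP in the gas phase, and a barrier is counted from the minimum at the reactant end of the path. On bonding: by bond order is meant the Wiberg bond order in the IAO basis, by charge the IAO charge.

Now the path is walked from the reactant end. The thing to watch is C1 between its two partners, the nitrogen it leaves and the carbon it seeks. In the calculation, at 49% of the stretch of the path in which the bonds change the electronic energy at B3LYP-D3(BJ)/def2-SVP in the gas phase is 82.0 kcal/mol above the minimum at the reactant end of the path, with C1-C9 at 2.36 Å (bond order 0.15), N7-C1 at 2.11 Å (0.28).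

Where does the top of the path lie from here? The computed profile answers that the transition state lies at 56% of the stretch of the path in which the bonds change. The climb to it comes out as a barrier of 83.2 kcal/mol in electronic energy above the minimum at the reactant end of the path at B3LYP-D3(BJ)/def2-SVP in the gas phase. A single-point energy on the same geometries yields a barrier of 85.1 kcal/mol in electronic energy above the minimum at the reactant end of the path at ωB97M-V/def2-TZVP//B3LYP-D3(BJ)/def2-SVP in the gas phase.

Beyond the top the same two distances are the ones to look at again, this time with the eye on the contact between C1 and the methylene carbon. On the product side, at 75% of the stretch of the path in which the bonds change the electronic energy at B3LYP-D3(BJ)/def2-SVP in the gas phase is 71.2 kcal/mol above the minimum at the reactant end of the path, with C1-C9 at 2.02 Å (bond order 0.56), N7-C1 at 2.41 Å (0.08).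

What remains is the question of sequence for the two bonds to the migrating carbon. Each bond has a midpoint of its own change, and these can be set side by side: N7-C1 is half changed at 35% of the stretch of the path in which the bonds change, and C1-C9 is half changed at 71% of that stretch. As for the sequence, along the path C1-C9 lags behind N7-C1.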